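Which bonds have to be made and broken in `C/[N:3]=[C:2](\c1ccoc1)[O:7][C:1](C)=O>>C[N:3]([C:2](c1ccoc1)=[O:7])[C:1](C)=O`, and how far does the barrier of this step move between two kinds of calculation?

As drawn, from left to right, this step is a Mumm rearrangement.

The bond to be made is N3-C1 and the bond to be broken is O7-C1, and both of them belong to one atom, the acetyl carbon C1. Take the reactant around those atoms. It is an isoimide. N3 carries a methyl group and is joined to C2 by a double bond. C2 carries two further substituents: O7 and a furan ring, which is bonded through a ring carbon that has no bond to the ring oxygen. O7 links C2 to C1, and C1 carries a methyl group and a carbonyl oxygen of its own. The double bond between C2 and N3 is drawn with the methyl group on N3 on the same side as the furan ring and O7 on the opposite side. In the reactant, N3 and C1 are connected only through the chain N3, C2, O7, C1. The acetyl group passes from O7 to N3, two atoms that are both attached to C2. One bond forms and one breaks, and the two bonds at C2 change with them: C2-N3 drops to a single bond and C2-O7 rises to a double bond. No bond of the furan ring changes. The product is an imide, in which N3 bears three carbons, namely the methyl carbon, C2 and C1, and O7 is now a carbonyl oxygen on C2.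

On geometries from B3LYP-D3(BJ)/def2-SVP throughout: electronic energies in the gas phase, with barriers from the reactant at its lowest located minimum.

The barrier of this step: 17.2 kcal/mol at B3LYP/def2-SVP; 17.4 kcal/mol at B3LYP-D3(BJ)/def2-SVP; the move, +0.2 kcal/mol.

Among the 96 steps of its class computed alike the median move is -0.9 kcal/mol; between -1.9 kcal/mol and +0.3 kcal/mol lie eight of ten: this step lies inside that span.

The barrier at B3LYP/def2-SVP with the class's median added came within 1.2 kcal/mol of the barrier at B3LYP-D3(BJ)/def2-SVP in eight of ten or more of these steps: allow for as much on a next step of the class.

For this step too the sum came within the allowance: 16.3 kcal/mol, 1.1 kcal/mol from its barrier at B3LYP-D3(BJ)/def2-SVP; with nothing added the two barriers lie 0.2 kcal/mol apart; this step is itself among the 96 steps counted.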